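`COC(=O)[C:9](C(C)=O)=[N+:4]=[N-:8].COCC[C:6]#[CH:1]`

Five atoms make up the ring in which the bonds change: C9, N4 and N8 of the diazo compound, C6 and C1 of the alkyne. Trust only what is drawn, and start there: `COC(=O)[C:9](C(C)=O)=[N+:4]=[N-:8].COCC[C:6]#[CH:1]>>COCC[C:6]1=[CH:1][N:8]=[N:4][C@:9]1(C(C)=O)C(=O)OC`. As drawn, from left to right, this step is a 1,3-dipolar cycloaddition of a diazo compound to an alkyne.

Read the left side atom by atom. C9 carries the ester group and the acetyl group and is doubly bonded to N4; N4 bears the formal positive charge and N8 the formal negative one. In the alkyne, C1 is the terminal carbon with its one hydrogen, and C6 carries a chain of two methylene groups ending in a methoxy group.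

Now the right side. The ring closes through C9-C6 and N8-C1, the two bonds that form. C9-N4 drops to a single bond. C6-C1 is drawn triple on the left and double on the right, and N4-N8 is drawn double on both sides. Count the ring atoms of the drawn product again: two carbons from the alkyne, one carbon and two nitrogens from the diazo compound. In that ring C9 holds N4, C6, the ester group and the acetyl group, and C1 keeps its hydrogen.

Distances and energies lie outside the drawing. A sceptic wants both, with the terms fixed in advance. Unless something else is named, an energy here is an electronic energy at B3LYP-D3(BJ)/def2-SVP in the gas phase and a barrier is counted from the complex of the two partners. Bond orders are Wiberg bond orders in the IAO basis and charges are IAO charges.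

Take the pairs C9 and C6, N8 and C1. How far apart are they, and what bond order does each pair show? 4% of the way along the stretch of the path in which the bonds change, the electronic energy at B3LYP-D3(BJ)/def2-SVP in the gas phase lies 14.2 kcal/mol above the complex of the two partners; C9-C6 measures 2.63 Å (bond order 0.05), N8-C1 measures 2.43 Å (0.08).

Where does the transition state lie? 36% of the stretch of the path in which the bonds change lies before the transition state. Early or late, then, by the bond orders of C9-C6 and N8-C1? Early or late is judged here by the bond orders: on average the two forming bonds have come 30% of their way at the transition state (early under 40%, late over 60%), which makes it early; the place on the way, in per cent of the stretch, is a second measure.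

How high is that transition state? The computed climb comes to a 23.2 kcal/mol barrier above the complex of the two partners, in electronic energy at B3LYP-D3(BJ)/def2-SVP in the gas phase. Beside it stands a 26.6 kcal/mol barrier above the complex of the two partners, in electronic energy at ωB97M-V/def2-TZVP//B3LYP-D3(BJ)/def2-SVP in the gas phase. The path runs in one stage.

What do C9-C6 and N8-C1 measure at the close of the stretch? 100% of the way along the stretch of the path in which the bonds change, the electronic energy at B3LYP-D3(BJ)/def2-SVP in the gas phase lies 27.3 kcal/mol below the complex of the two partners; C9-C6 measures 1.59 Å (bond order 0.93), N8-C1 measures 1.46 Å (1.09). From the point at 100% of that stretch the energy has 11.8 kcal/mol yet to fall to the minimum at the product end of the path. For the step as a whole, the calculation gives a -39.1 kcal/mol reaction energy between the minima at the two ends of the path, in electronic energy at B3LYP-D3(BJ)/def2-SVP in the gas phase.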